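Look at the reactant, `C[C:2](C)([O:9]O[CH:5]=[O:6])[CH3:4]`, before anything else. C2 is a tertiary carbon: it carries two plain methyl groups, a third methyl carbon C4 with the hydrogen H4 on it, and the oxygen O9. O9 is one end of a peroxide link, and the other peroxide oxygen sits on the formyl carbon C5, which is doubly bonded to O6. The products are `C[C:2](C)=[CH2:4]` and `O1[O:9][CH:5]1[OH:6]`.

What has to happen to get there? C2-O9 breaks and C4-H4 breaks. C5-O9 forms, so a ring of three atoms closes in the second product. O6-H4 forms as well. In the drawn structures C2-C4 rises to a double bond and C5-O6 drops to a single bond. The reacting atoms C2, C4, H4, O6, C5 and O9 make up a ring of six atoms at the transition state.

What would you say from the structures alone? A forecaster who saw only these drawings reasoned as follows. The forecaster mistakenly judged the bond from the tertiary carbon to the peroxide oxygen to be the weakest one in the reactant; the weakest is in fact the O-O bond of the peroxide link. It reasoned that three alkyl groups should support a positive charge growing on C2. So it expected C2-O9 to stretch first, with the hydrogen leaving C4 only afterwards. The forecaster pictured the path as two stages within one transition state, cleavage and then hydrogen transfer with ring closure. The forecaster thought the product side costly, since a small peroxide ring should be dear and the carbonyl double bond would be given up. It therefore expected a transition state that looks like the products, and a very high barrier.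

Now walk along the path with me. Two conventions come before the numbers. For the energies, unless something else is named, an energy here is an electronic energy at B3LYP-D3(BJ)/def2-SVP in the gas phase, and a barrier is counted from the minimum at the reactant end of the path. For the bonds, the charges are IAO charges and the bond orders are of Wiberg's kind, in the IAO basis.

Stop at a point in the middle of the stretch and look at the two bonds to O9, then at the two bonds to H4: 49% into the stretch of the path in which the bonds change, the electronic energy at B3LYP-D3(BJ)/def2-SVP in the gas phase stands at 57.1 kcal/mol above the minimum at the reactant end of the path; C5-O9 is 1.75 Å long (bond order 0.34), O6-H4 is 1.72 Å long (0.08), C4-H4 is 1.11 Å long (0.82), C2-O9 is 2.01 Å long (0.51).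

Where is the top of the climb? The calculation places it so that the transition state lies at 74% of the stretch of the path in which the bonds change. The climb itself comes out as a barrier of 66.8 kcal/mol in electronic energy above the minimum at the reactant end of the path at B3LYP-D3(BJ)/def2-SVP in the gas phase. On the same geometries, the second method gives a barrier of 69.4 kcal/mol in electronic energy above the minimum at the reactant end of the path at ωB97M-V/def2-TZVP//B3LYP-D3(BJ)/def2-SVP in the gas phase. On the height: the blind forecast of 55.0 kcal/mol for the barrier in electronic energy above the minimum at the reactant end of the path at B3LYP-D3(BJ)/def2-SVP in the gas phase came out 11.8 kcal/mol too low.

How do the four bonds compare at that top? For the heavy-atom cleavage and the hydrogen, at the transition state, C2-O9 is further along than C4-H4. On the character of the transition state: the blind forecast that the transition state would be late does not hold: judged by how far the bond changes have come, the transition state is central.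

Next, keep your eye on H4 as it passes from C4 to O6, and go to the product end of the stretch: 99% into the stretch of the path in which the bonds change, the electronic energy at B3LYP-D3(BJ)/def2-SVP in the gas phase stands at 47.4 kcal/mol above the minimum at the reactant end of the path; C5-O9 is 1.42 Å long (bond order 0.86), O6-H4 is 1.00 Å long (0.72), C4-H4 is 1.73 Å long (0.11), C2-O9 is 2.37 Å long (0.03).

Which bonds move when? For the hydrogen, along the path C4-H4 and O6-H4 change together. On the sequence: the blind forecast that C2-O9 would change before C4-H4 along the path holds: along the path C2-O9 changes before C4-H4. And does the path break into parts? On its shape: the forecast that the path would run in two stages does not hold: the path has a single stage.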